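`CC[CH:7]=[N+:5]=[N-:9].c1coc([C:2]#[CH:6])n1>>CC[C@@H:7]1[N:5]=[N:9][C:2](c2ncco2)=[CH:6]1`

`COC(=O)[CH:7]=[N+:5]=[N-:9].c1coc([C:2]#[CH:6])n1>>COC(=O)[C@H:7]1[N:5]=[N:9][C:2](c2ncco2)=[CH:6]1`

The two reactions drawn here belong to one class: read from left to right, each is a 1,3-dipolar cycloaddition of a diazo compound to an alkyne.

Same in both: the alkyne partner, an oxazole ring with an ethynyl group on the ring carbon between its oxygen and its nitrogen. C2 is the alkyne carbon joined to the oxazole, and C6 is the terminal alkyne carbon with its hydrogen. The diazo partner has the same frame in both as well: C7 with one hydrogen, N5 in the middle of the chain, N9 at its end. Two bonds form, C7-C6 and N9-C2, and the atoms C7, N5, N9, C2 and C6 close into a five-membered ring. No bond breaks as drawn. C7-N5 drops to a single bond, and C6-C2 drops from triple to double.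

The one change is the group on C7: an ethyl group in the ethyl member, a methoxycarbonyl group in the methoxycarbonyl member. So the varied group is bonded directly to an atom that gains a bond. In the ethyl member a methylene carbon is attached to C7; in the methoxycarbonyl member it is the carbonyl carbon, with the methoxy oxygen one atom further off.

Each product is a neutral ring with N5 and N9 adjacent. The oxazole stays on C2, and C7 is now a ring carbon with four single bonds: to N5, to C6, to its hydrogen and to the varied group.

Every barrier below is an electronic energy at B3LYP-D3(BJ)/def2-SVP; a barrier means, for both members, the height above the separated molecules; which barrier is the lower is said only for gaps over 1.0 kcal/mol; no structure is optimised anew in the solvent model: the geometries are the gas-phase ones.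

In the gas phase the calculation gives 7.3 kcal/mol for the ethyl member and 13.9 kcal/mol for the methoxycarbonyl member: the two lie 6.6 kcal/mol apart, and the ethyl member has the lower barrier.

The barriers in a conductor-like polarizable continuum model of acetonitrile are 6.7 kcal/mol for the ethyl member and 14.8 kcal/mol for the methoxycarbonyl member; between the two lies a gap of 8.1 kcal/mol, the ethyl member being the lower.

Set against the gas phase, the conductor-like model of acetonitrile moves the ethyl member's barrier by -0.6 kcal/mol and the methoxycarbonyl member's by +0.9 kcal/mol; with its sign, as the methoxycarbonyl member's barrier less the ethyl member's, the gap reads +6.6 kcal/mol and then +8.1 kcal/mol: a move of 1.5 kcal/mol.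

Across 326 counted pairs of 312 reactions in this class, a gap moves by 0.6 kcal/mol in the median where a barrier moves by 1.5 kcal/mol (sizes alone), and by 1.4 kcal/mol or less in eight pairs of ten; counted over the 225 pairs whose gap is called in the gas phase: the same order in the conductor-like model of acetonitrile in 203, the other order in 1, too close to call in 21; the count takes in this pair too.

When a further pair of the class is taken up, carry the gap over from the gas phase to the conductor-like model of acetonitrile unchanged and allow 1.4 kcal/mol, which covers eight cases of ten; a single barrier is another matter: its median move, 1.5 kcal/mol, is at least twice the gap's, 0.6 kcal/mol; these numbers leave aside how near the continuum model comes to the truth.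

For this pair the gap's move is 1.5 kcal/mol: beyond the 1.4 kcal/mol that covers eight cases of ten; the ethyl member has the lower barrier in the gas phase and in the conductor-like model of acetonitrile alike: the order holds.

How often such an estimate holds was counted on some computed cases of the class; for further cases it may hold less often.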